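Start with the drawing: `C1COC([C:6]#[N+:3][S-:2])O1.c1coc([CH:4]=[O:7])n1>>c1coc([C@H:4]2[S:2][N:3]=[C:6](C3OCCO3)[O:7]2)n1`. C6 carries a dioxolane ring, joined through the ring carbon between its two oxygens. C4 is an aldehyde carbon: it holds one hydrogen, the carbonyl oxygen O7, and an oxazole ring, joined at the ring carbon between oxygen and nitrogen. S2 is bonded to N3 alone and has the formal minus charge. N3 has the formal plus charge and a triple bond to C6. Partner A is `[S-:2][N+:3]#[C:6]C1OCCO1`, which bears S2, N3 and C6, and partner B is `[O:7]=[CH:4]c1ncco1`, which bears C4 and O7. As drawn, from left to right, this step is a 1,3-dipolar cycloaddition of a nitrile sulfide to a carbonyl group.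

Now the bonds. C6-O7 forms and S2-C4 forms, so a new ring closes through S2, N3, C6, O7 and C4. O7-C4 drops to a single bond. C6-N3 is a double bond in the drawn product. Do the two new bonds arrive in one stage? How long are they at the saddle point? How far has each come? Which partner gives electrons? How high is the climb?

I take the path itself. The path runs in one stage. The saddle point has 1.95 Å for C6-O7 and 2.56 Å for S2-C4 at the transition state. The product has C6-O7 at 1.37 Å at the product end of the path and S2-C4 at 1.89 Å.

I need a measure of progress now: by bond order is meant the Wiberg bond order in the IAO basis, by charge the IAO charge, at B3LYP-D3(BJ)/def2-SVP. C6-O7 has covered 31% of the way to its product bond order at the transition state, and S2-C4 has covered 36% of the way to its product bond order. I set the two side by side: the bond order of C6-O7 at the transition state, 0.32, and that of S2-C4, 0.35, are about the same. The two bonds of the drawn multiple links stand at C6-N3 with a bond order of 2.24 at the transition state and O7-C4 with a bond order of 1.50. Where does that put the saddle point between reactant and product? The transition state is early.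

Now the electrons. Partner A has given up 0.16 e of charge at the transition state, and partner B has taken up 0.16 e of charge at the transition state. I check S2, which carries a charge of -0.11 e on S2 at the reactant end of the path, and then a charge of 0.02 e on S2 at the transition state. The frontier orbitals come next: the gap from the HOMO of partner B to the LUMO of partner A at B3LYP-D3(BJ)/def2-SVP, 6.8 eV, is larger than the gap from the HOMO of partner A to the LUMO of partner B at B3LYP-D3(BJ)/def2-SVP, 3.7 eV.

Now the height. The setting, unless another is named: electronic energy, ωB97M-V/def2-TZVP//B3LYP-D3(BJ)/def2-SVP, the gas phase, with a barrier measured from the separated molecules. For this saddle point I have a barrier of -0.9 kcal/mol above the separated molecules, in electronic energy at ωB97M-V/def2-TZVP//B3LYP-D3(BJ)/def2-SVP in the gas phase. Beside it stands a barrier of 10.0 kcal/mol above the complex of the two partners, in electronic energy at ωB97M-V/def2-TZVP//B3LYP-D3(BJ)/def2-SVP in the gas phase. Counted from the separated molecules this barrier is negative: the two first bind to a complex 10.9 kcal/mol below them, and the saddle point still lies below where they started.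

What does it cost to bend each partner into shape? The electronic distortion energy of partner A at B3LYP-D3(BJ)/def2-SVP in the gas phase, 18.3 kcal/mol, is larger than that of partner B, 7.0 kcal/mol. Against that cost I set an electronic interaction energy of -30.2 kcal/mol between the two distorted partners at the transition state at B3LYP-D3(BJ)/def2-SVP in the gas phase.

Where does the step end? It closes with a reaction energy of -43.0 kcal/mol between the separate, relaxed molecules of the two sides, in electronic energy at ωB97M-V/def2-TZVP//B3LYP-D3(BJ)/def2-SVP in the gas phase.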